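One bond has to be made and one broken in `COc1ccc([SiH2:2][CH2:4]/[CH:5]=[CH:6]/C)cc1>>COc1ccc([SiH2:2][C@H:6](C)[CH:5]=[CH2:4])cc1`: Si2-C6 forms and Si2-C4 breaks. The carbon chain has to change as well: C5-C6 drops to a single bond and C4-C5 rises to a double bond. Reading the drawing as a synthetic chemist, I see a silicon that carries two hydrogens and a para-methoxyphenyl ring, and both stay on it through the step. The silicon starts on C4, the methylene end of a butenyl chain, and arrives on C6, the carbon that bears the methyl group. C6 becomes a stereocentre, and C4 becomes a terminal methylene end.

As drawn, from left to right, this step is a 1,3-silyl shift of an allylsilane.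

Anyone planning around this step wants a figure for its barrier to write in the notebook. What is that figure counted from? How far does it move when the same geometries are taken to other levels?

What follows is electronic energy at ωB97M-V/def2-TZVP on geometries from B3LYP-D3(BJ)/def2-SVP in the gas phase wherever nothing else is named, with each barrier counted from the reactant at its lowest located minimum. For the climb to the saddle point, the calculation finds a barrier in electronic energy above the reactant at its lowest located minimum at ωB97M-V/def2-TZVP//B3LYP-D3(BJ)/def2-SVP in the gas phase that comes to 45.9 kcal/mol. The minimum at the reactant end of the path is a starting point of its own. The same saddle point carries a barrier in electronic energy above the minimum at the reactant end of the path at ωB97M-V/def2-TZVP//B3LYP-D3(BJ)/def2-SVP in the gas phase that comes to 45.4 kcal/mol.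

Now for the second question, with the geometries left untouched. On the geometries optimised at B3LYP-D3(BJ)/def2-SVP, the saddle point's and those of the minima on both sides, the barrier in electronic energy above the reactant at its lowest located minimum in the gas phase comes to 48.5 kcal/mol at B3LYP-D3(BJ)/def2-SVP, 45.8 kcal/mol at M06-2X/6-31G(d), 44.6 kcal/mol at M06-2X/def2-TZVP, 48.8 kcal/mol at ωB97X-D/6-311+G(d,p) and 45.9 kcal/mol at ωB97M-V/def2-TZVP. Three of these levels can each be held up against the one that made the geometries. Set against B3LYP-D3(BJ)/def2-SVP, M06-2X/6-31G(d)//B3LYP-D3(BJ)/def2-SVP lowers the barrier, counted from the reactant at its lowest located minimum, by 2.7 kcal/mol, both in electronic energy in the gas phase. Next in line, set against B3LYP-D3(BJ)/def2-SVP, M06-2X/def2-TZVP//B3LYP-D3(BJ)/def2-SVP lowers the barrier, counted from the reactant at its lowest located minimum, by 3.9 kcal/mol, both in electronic energy in the gas phase. The third comparison runs the same way: set against B3LYP-D3(BJ)/def2-SVP, ωB97X-D/6-311+G(d,p)//B3LYP-D3(BJ)/def2-SVP moves the barrier, counted from the reactant at its lowest located minimum, by 0.3 kcal/mol, which counts as about the same, both in electronic energy in the gas phase.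

Where does the step lead? The step ends in a 2.8 kcal/mol reaction energy in electronic energy between the minima at the two ends of the path at ωB97M-V/def2-TZVP//B3LYP-D3(BJ)/def2-SVP in the gas phase. It also shows a 3.2 kcal/mol reaction energy in electronic energy between the minima at the two ends of the path at B3LYP-D3(BJ)/def2-SVP in the gas phase.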